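`O=[C:8]1[CH:3]=[C:9](c2ccoc2)[C@H:5]1Cl`

I look at the ring first. It has four carbons. C8 carries the carbonyl oxygen. C3 carries one hydrogen and shares the drawn double bond with C9. C9 carries the furyl group. C5 carries chlorine and one hydrogen, and it closes the ring back to C8. Two starting structures stand side by side, `O=[C:8]1[CH:3]=[C:9](c2ccoc2)[C@H:5]1Cl` and `O=[C:8]1[CH:3]=[C:9](c2ccoc2)[C@@H:5]1Cl`. They differ in the drawn sense at C5, so they are mirror images, and either enantiomer can take either of the two paths that follow.

Now the fork. One path is `O=[C:8]1[CH:3]=[C:9](c2ccoc2)[C@H:5]1Cl>>O=[C:8]=[CH:3]/[C:9](c1ccoc1)=[CH:5]/Cl`. The other is `O=[C:8]1[CH:3]=[C:9](c2ccoc2)[C@@H:5]1Cl>>O=[C:8]=[CH:3]/[C:9](c1ccoc1)=[CH:5]\Cl`. Both make the same bond changes. C8-C5 breaks. C8-C3 rises to a double bond. C9-C5 rises to a double bond. C3-C9 drops to a single bond. The ring is gone, and C8 ends up double-bonded to oxygen and to C3. The paths go by the name of the new alkene. On the Z-alkene side, chlorine stands across C9-C5 from C3. On the E-alkene side, chlorine stands on the same side as C3. The furyl group stays on C9 in both.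

The forecaster reasoned that chlorine would turn outward on the Z-alkene path and inward on the E-alkene path. It argued that chlorine would act as a donor toward the breaking bond. It reasoned that an inward chlorine would push its lone pair against a filled region of that bond. The forecaster thought that an outward chlorine could mix favourably with the emptying antibonding part. The forecaster judged that hydrogen would tolerate the inward place well. The forecaster expected that the Z-alkene path would have the lower barrier. It guessed a gap of the size it thought typical for a halogen donor.

Energies are given in electronic energy at ωB97M-V/def2-TZVP//B3LYP-D3(BJ)/def2-SVP in the gas phase, unless something else is named, and a barrier is counted from the reactant at its lowest located minimum. The blind forecast that the Z-alkene path would have the lower barrier holds: the barrier in electronic energy above the reactant at its lowest located minimum at ωB97M-V/def2-TZVP//B3LYP-D3(BJ)/def2-SVP in the gas phase on the E-alkene path, 35.6 kcal/mol, is higher than that on the Z-alkene path, 26.5 kcal/mol. On the size of the gap, the blind forecast of 4.5 kcal/mol for the gap by which the Z-alkene path would lie below the other, both barriers taken in electronic energy above the reactant at its lowest located minimum at ωB97M-V/def2-TZVP//B3LYP-D3(BJ)/def2-SVP in the gas phase, came out 4.6 kcal/mol too small.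

The Z-alkene path is favoured over the E-alkene path, of the paths computed. In the calculation, the barrier in electronic energy above the reactant at its lowest located minimum at ωB97M-V/def2-TZVP//B3LYP-D3(BJ)/def2-SVP in the gas phase of the Z-alkene path lies 9.1 kcal/mol below that of the E-alkene path.

I now turn to the saddle points themselves. The bond to watch is the breaking one. At the two saddle points, C8-C5 at the E-alkene transition state, 2.16 Å, is longer than that bond at the Z-alkene transition state, 2.12 Å. I need a scale for how far this bond has come. The bond orders are of Wiberg's kind, in the IAO basis, at B3LYP-D3(BJ)/def2-SVP. On that scale, the share of its change in bond order that C8-C5 has made at the E-alkene transition state, 61%, and that at the Z-alkene transition state, 59%, are about the same.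

I place each saddle point on its path. The Z-alkene transition state is central. The E-alkene transition state is late.

Now the far side of each path, the relaxed products. The reaction energy in electronic energy between the separate, relaxed molecules of the two sides at ωB97M-V/def2-TZVP//B3LYP-D3(BJ)/def2-SVP in the gas phase on the Z-alkene path, 3.2 kcal/mol, is higher than that on the E-alkene path, 1.1 kcal/mol.

I end with the barriers from the method behind the geometries. The barrier in electronic energy above the reactant at its lowest located minimum at B3LYP-D3(BJ)/def2-SVP in the gas phase on the E-alkene path, 33.4 kcal/mol, is higher than that on the Z-alkene path, 23.3 kcal/mol.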